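`[CH:6]#[N+:8][CH2-:1].CC(C)(C)[C:4]#[CH:7]>>CC(C)(C)[C:4]1=[CH:7][CH2:1][N:8]=[CH:6]1`

`[CH:6]#[N+:8][CH2-:1].O=[N+]([O-])c1ccc([C:4]#[CH:7])cc1>>O=[N+]([O-])c1ccc([C:4]2=[CH:7][CH2:1][N:8]=[CH:6]2)cc1`

Read from left to right, both reactions drawn here are of one class: each is a 1,3-dipolar cycloaddition of a nitrile ylide to an alkyne.

The single change between the two reactions is the group on C4: the tert-butyl member has a tert-butyl group there, and the 4-nitrophenyl member has a 4-nitrophenyl group. In the 4-nitrophenyl group, a benzene ring is bonded directly to C4, and its nitro group stands on the ring carbon opposite that attachment. The nitrile ylide is the same in both reactions, a chain of three heavy atoms. C6 bears one hydrogen and is triple-bonded to N8, which has a formal positive charge. N8 is also bonded to C1, a methylene carbon with a formal negative charge. The other reactant in each case is an alkyne, in which C4 is triple-bonded to C7 and C7 bears one hydrogen. The new bonds are C6-C4 and C1-C7, formed in the same step, and C4-C7 drops to a double bond. No bond breaks. The changed group therefore sits directly on a reacting atom, one that receives a new bond. Each product is a five-membered ring containing one nitrogen atom. In this ring, C4 keeps its group and is double-bonded to C7, while N8 is double-bonded to C6.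

Each structure is the one optimised at B3LYP-D3(BJ)/def2-SVP, whatever the level of its energy; a gap is called only where it is larger than 1.0 kcal/mol; either member's barrier starts from the separated molecules; all barriers here are electronic energies in the gas phase. At B3LYP-D3(BJ)/def2-SVP the barrier is 7.2 kcal/mol for the tert-butyl member and 4.7 kcal/mol for the 4-nitrophenyl member; between the two lies a gap of 2.5 kcal/mol, the 4-nitrophenyl member being the lower. At B3LYP-D3(BJ)/def2-TZVP one finds a barrier of 8.8 kcal/mol for the tert-butyl member and of 5.9 kcal/mol for the 4-nitrophenyl member: the two lie 2.9 kcal/mol apart, and the 4-nitrophenyl member has the lower barrier. The change from B3LYP-D3(BJ)/def2-SVP to B3LYP-D3(BJ)/def2-TZVP moves the tert-butyl member's barrier by +1.6 kcal/mol and the 4-nitrophenyl member's by +1.2 kcal/mol; the 4-nitrophenyl member's barrier less the tert-butyl member's makes a gap of -2.5 kcal/mol before the change and of -2.9 kcal/mol after, a move of 0.4 kcal/mol. For the 164 pairs counted in this class, which 191 reactions make up, 1.6 kcal/mol is the median size of a barrier's move and 0.2 kcal/mol that of a gap's; eight of ten gaps move by 0.6 kcal/mol or less; counted over the 113 pairs whose gap is called at B3LYP-D3(BJ)/def2-SVP: the same order at B3LYP-D3(BJ)/def2-TZVP in 101, the other order in none, too close to call in 12; this pair is among those counted. With a further pair of the class in view, the gap at B3LYP-D3(BJ)/def2-SVP stands for the gap at B3LYP-D3(BJ)/def2-TZVP, give or take 0.6 kcal/mol in eight cases of ten; against a gap's 0.2 kcal/mol, a barrier's own median move is 1.6 kcal/mol: twice as much or more; none of these numbers says how accurate either level is. The gap of this pair moves by 0.4 kcal/mol, which lies within the 0.6 kcal/mol that covers eight cases of ten; and the order stands: the lower barrier is the 4-nitrophenyl member's at B3LYP-D3(BJ)/def2-SVP and at B3LYP-D3(BJ)/def2-TZVP.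

How often such an estimate holds was counted on some computed cases of the class; for further cases it may hold less often.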